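Drawn in full, the reaction is `C/[CH:8]=[CH:5]\CO.FC(F)(F)[C:10](=[O:3])[O:2][OH:9]>>C[C@@H:8]1[C@H:5](CO)[O:9]1.FC(F)(F)[C:10]([OH:3])=[O:2]`, and its reacting carbons C8 and C5 each bear one hydrogen and one further group: a methyl group on C8 and a hydroxymethyl group on C5. These two groups stand cis across the C8-C5 double bond. The oxygen of the hydroxymethyl group carries no label, and none of its bonds changes. In the partner `[O:3]=[C:10]([O:2][OH:9])C(F)(F)F`, the trifluoromethyl group sits directly on the carbonyl carbon C10, which also bears the carbonyl oxygen O3 and the peroxy oxygen O2. O2 is joined to the terminal oxygen O9, and O9 bears the hydrogen H9. As drawn, from left to right, this step is an epoxidation of an alkene by a peracid (the Prilezhaev reaction).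

O9 is the atom that passes from the peracid to the alkene. The O9-O2 and O9-H9 bonds break, while the new bonds C8-O9 and C5-O9 form, so O9 is bonded to both alkene carbons. C8-C5 drops to a single bond. On the peracid side, H9-O3 forms, C10-O3 drops to a single bond, and O2-C10 rises to a double bond. Three bonds form, two break, and three change their order. New in `C[C@H:8]1[O:9][C@H:5]1CO` is a three-membered ring of C8, C5 and O9, in which C8 bears the methyl group and C5 the hydroxymethyl group. New in `[O:2]=[C:10]([OH:3])C(F)(F)F` is the carboxylic acid group, with O2 as its carbonyl oxygen and O3 as its hydroxyl oxygen.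

Geometries from B3LYP-D3(BJ)/def2-SVP; on them electronic energies in the gas phase, barriers from the separated molecules. From B3LYP-D3(BJ)/def2-SVP to ωB97M-V/def2-TZVP this step's barrier goes from 2.7 kcal/mol to 13.6 kcal/mol: by +10.9 kcal/mol. Among the 149 steps of its class computed alike the median move is +12.4 kcal/mol; between +10.9 kcal/mol and +13.4 kcal/mol lie eight of ten: this step lies at the lower edge of that span. What to allow for on a next step of this class computed alike: 1.5 kcal/mol around the barrier at B3LYP-D3(BJ)/def2-SVP with the class's median added, as in eight of ten or more of these steps. On this step itself 2.7 kcal/mol with the median added gives 15.1 kcal/mol, 1.5 kcal/mol from the 13.6 kcal/mol at ωB97M-V/def2-TZVP: within that allowance.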